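`[Pd:5]([CH2:4][CH2:3]c1cc([N+]([O-])=O)ccc1NC(c1c2[nH]ccc2ccc1)=O)([Br:6])<-[P:2](c1c(cccc1)-c1ccccc1)(C(C)(C)C)C(C)(C)C`

On both sides of the step the aryl ring on C3 keeps its nitro group and its amide nitrogen, which stand para to each other, and the amide carbonyl still leads to the benzene ring of an indole whose ring nitrogen carries its hydrogen. The amide nitrogen sits on the ring carbon next to the one that holds C3. Only the atoms around Pd5 take part in the change, which runs from an alkyl complex to a hydride complex: `[Pd:5]([CH2:4][CH2:3]c1cc([N+]([O-])=O)ccc1NC(c1c2[nH]ccc2ccc1)=O)([Br:6])<-[P:2](c1c(cccc1)-c1ccccc1)(C(C)(C)C)C(C)(C)C>>[PdH:5]<-1(<-[P:2](c2c(-c3ccccc3)cccc2)(C(C)(C)C)C(C)(C)C)(<-[CH:3](c2cc([N+]([O-])=O)ccc2NC(c2c3[nH]ccc3ccc2)=O)=[CH2:4]1)[Br:6]`. What happens here is the loss of a beta hydrogen from a palladium alkyl to the metal. At the start Pd5 holds a biphenylyl di-tert-butylphosphine and bromide. The source of geometries and energies is a neural network potential, OrbMol v2. Besides the metal, the change rests on C3, C4 and H3. In the starting drawing C4 is a methylene carbon held by Pd5, and C3 is its neighbour, with H3 and the aryl ring attached. By the drawing, Pd5-H3 forms, and C3-H3 breaks; C3 joins Pd5 as part of the bound alkene.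

The drawing leaves some matters open. Does H3 already reach toward the metal before the step begins? It is not drawn, but at the start H3 and C3 are already held by Pd5, an agostic contact. Which groups stand opposite one another on Pd5, and does that arrangement carry through the step? At the start C4 stands across Pd5 from P2, at the end the former H3 from Br6; rearranged forms were not computed.

How far has the hydrogen travelled when the path reaches the top? At the outset C3-H3 is 1.17 Å, at the top 1.63 Å. Pd5-H3 is 1.56 Å at the top and 1.50 Å at the finish. Has C3 come in toward the metal by then? At the outset Pd5-C3 is 2.38 Å, at the top 2.27 Å. What happens to the link between C3 and C4, and to the hold of the metal on C4? C4-C3 is 1.49 Å at the outset, 1.41 Å at the top and 1.36 Å at the finish. Pd5-C4 is 2.12 Å at the top, against 2.00 Å at the outset and 2.31 Å at the finish. How do the phosphorus and the bromide respond on the metal? At the top Pd5-P2 measures 2.38 Å; it is 2.45 Å at the outset and 2.31 Å at the finish. Pd5-Br6 is 2.47 Å at the outset, 2.54 Å at the top and 2.58 Å at the finish.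

With the shape read at all the points, the energies follow. OrbMol v2 aims to copy ωB97M-V/def2-TZVPD; a small network taught at that level on like steps corrected the electronic energies. Where does the top of this path lie, and where does the finish lie against the start? Barriers count from the first minimum, in gas-phase electronic energy. The path crosses a saddle point 4.3 kcal/mol above the start. The path started from one starting conformer. The second minimum sits 1.2 kcal/mol below the first. Zero-point energy is not part of the electronic energies, while a hydrogen moves in this step.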